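Two bonds have to be made in `C[N+:9](=[CH2:5])[N-:7]C(=O)C(F)(F)F.CC/[CH:3]=[CH:1]/C>>CC[C@@H:3]1[CH2:5][N:9](C)[N:7](C(=O)C(F)(F)F)[C@H:1]1C`: C5-C3 and N7-C1. Two others are drawn double on the left and single on the right: C5-N9 drops to a single bond, and C3-C1 drops to a single bond. The step drawn here, read from left to right, is a 1,3-dipolar cycloaddition of an azomethine imine to an alkene. The atoms are the test of that name. In `C[N+:9](=[CH2:5])[N-:7]C(=O)C(F)(F)F`, N9 carries the formal positive charge, a methyl group and the double bond to the methylene carbon C5, while N7 carries the formal negative charge and the trifluoroacetyl group. That makes a chain of three atoms, C5, N9 and N7, with C5 and N7 at its two ends. In `CC/[CH:3]=[CH:1]/C`, the double bond joins C3, which bears an ethyl group, to C1, which bears a methyl group. C5 is drawn joined to C3 and N7 to C1 in `CC[C@@H:3]1[CH2:5][N:9](C)[N:7](C(=O)C(F)(F)F)[C@H:1]1C`, and the methyl group on N9 and the acyl group on N7 stay where they were. The ring of that drawn product has five members. The transition state in the calculation is endo.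

A height needs its terms before anyone trusts it. Unless something else is named, an energy here is an electronic energy at B3LYP-D3(BJ)/def2-SVP in the gas phase and a barrier is counted from the complex of the two partners. Bond orders need theirs as well. The bond orders are of Wiberg's kind, in the IAO basis.

How far apart are C5 and C3, and N7 and C1, at a point on the climb, and how high does that point stand? At 25% of the stretch of the path in which the bonds change, the electronic energy at B3LYP-D3(BJ)/def2-SVP in the gas phase is 7.5 kcal/mol above the complex of the two partners, with C5-C3 at 2.38 Å (bond order 0.20), N7-C1 at 2.48 Å (0.13).

Where does the transition state lie? The transition state lies at 39% of the stretch of the path in which the bonds change. That saddle point means a barrier of 8.9 kcal/mol at B3LYP-D3(BJ)/def2-SVP in the gas phase, in electronic energy, above the complex of the two partners. A second method on the same geometry gives a barrier of 13.5 kcal/mol at ωB97M-V/def2-TZVP//B3LYP-D3(BJ)/def2-SVP in the gas phase, in electronic energy, above the complex of the two partners. Is that position early or late? Early or late is judged here by the bond orders: on average the two forming bonds have come 31% of their way at the transition state (early under 40%, late over 60%), which makes it early; the place on the way, in per cent of the stretch, is a second measure. Along the path the bonds change in one stage.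

How short do C5-C3 and N7-C1 get, and where is the energy by then? At 99% of the stretch of the path in which the bonds change, the electronic energy at B3LYP-D3(BJ)/def2-SVP in the gas phase is 25.9 kcal/mol below the complex of the two partners, with C5-C3 at 1.56 Å (bond order 0.96), N7-C1 at 1.64 Å (0.86). From the point at 99% of that stretch the energy has 12.6 kcal/mol yet to fall to the minimum at the product end of the path. For the whole step, the calculation gives a -38.5 kcal/mol reaction energy at B3LYP-D3(BJ)/def2-SVP in the gas phase, in electronic energy, between the minima at the two ends of the path.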